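The forecaster thought of the acid proton on seeing the structures.

The reaction as drawn is `C[C@@H](CC)Oc1nc(Nc2ccc(cc2)S(=O)(N)=O)ncc1[CH:9]=[O:11].C1[C:3](=[CH:2]COC1)[N:4]1[C@@H](CCC1)[C:1](=O)[OH:6]>>[O-:6][C:1]([C@H]1/[N+:4](=[C:3]2\[C@@H:2]([C@H:9](c3c(O[C@H](CC)C)nc(nc3)Nc3ccc(cc3)S(=O)(=O)N)[OH:11])COCC2)CCC1)=O`. As drawn, the step is an addition of a proline enamine to an aldehyde.

In the substrate, the aldehyde carbon C9 and its oxygen O11 stand on a pyrimidine ring. In the pyranone proline enamine, C3 and C2 are joined by a double bond in a six-membered ring, and N4 sits on C3. C9-C2 and O11-H6 form, and H6-O6 breaks. C3-C2 turns into a single bond, N4-C3 rises to a double bond, and C9-O11 falls to a single bond.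

What should the transition state look like? The forecaster pictured a cyclic arrangement that would bring O11 to the acid proton. It reasoned that the pyrimidine ring should make the aldehyde a good electrophile. It expected the nitrogen to be a strong donor. The forecaster reasoned that the emerging iminium carboxylate would have nothing to stabilise its charges in the gas phase. It expected a fairly late transition state, closely tied to proton transfer. C9-C2 should be short for an addition. The forecaster reasoned that a neutral nucleophile building up charge separation would need such a contact. O11 should become strongly basic as the new bond formed. The forecaster expected the proton to be roughly shared and substantially transferred toward O11.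

What barrier should follow? The two large polar partners should gain much from the attraction between acid and carbonyl and from their other contacts. The forecaster reasoned that these gains would offset most of the intrinsic barrier. It concluded that the transition state should lie close in energy to the separate molecules.

How high is the saddle point? OrbMol v2 (a neural network potential) produced energies and geometries. Barriers start from the isolated molecules, as gas-phase electronic energy. For this step the calculation gives a barrier of 8.8 kcal/mol. The blind guess of 2.0 kcal/mol for the barrier lies 6.8 kcal/mol under the calculated value. A single starting conformer stands behind the barrier.

What of the product side? The product carries a positive charge on N4 and a negative charge on O6. The step as a whole has a -10.1 kcal/mol reaction energy, between the separate, relaxed molecules of both sides.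

How far has each bond changed at the saddle point? The bond orders are of Wiberg's kind, taken from GFN2-xTB. The bonds that form and break show a bond order of 0.42 for C9-C2 in the transition state, a bond order of 0.26 for O11-H6 and a bond order of 0.58 for H6-O6. The enamine part of the structure has a bond order of 1.29 for C3-C2 and a bond order of 1.43 for N4-C3. The carbonyl and the acid group have a bond order of 1.38 for C9-O11 and a bond order of 1.27 for O6-C1.

What of the new carbon-carbon bond? In the product the calculation shows a C9-C2 distance of 1.56 Å at the product end. The saddle point has C9-C2 at 2.00 Å at the saddle point. The guess of 2.00 Å for C9-C2 is exactly the calculated value.

And the proton? For H6, the reactant has an H6-O6 distance of 0.98 Å at the reactant end, and the product has O11-H6 measuring 0.98 Å at the product end. H6-O6 in the transition structure, 1.08 Å, is shorter than O11-H6, 1.36 Å. The blind guess of 1.25 Å for O11-H6 at the saddle is 0.11 Å shorter than the calculated value. The potential imitates ωB97M-V in def2-TZVPD. The energy of the saddle point was lowered by three tenths of a kcal/mol, a shift fitted to DFT on like steps. Zero-point energy is left out of the electronic energies, and a hydrogen moves in this step.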